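Bonds to make in `C=C(C)[CH-:5][NH+:2]=[CH2:3].O[CH3:9]>>C=C(C)[CH2:5][NH:2][CH2:3][CH2:9]O`: C5-H9 and C9-C3; the bond to break is C9-H9. The steps of one class all share one pattern of changing bonds between the same elements; in this step a carbon-carbon bond forms, a carbon-hydrogen bond forms, a carbon-hydrogen bond breaks and a carbon-nitrogen double bond becomes a single bond; the members are steps that start from two molecules, taken from a public data set and computed anew. Membership goes by the changing bonds and by which of them share an atom, not by what else the molecules bear; the largest member has 9 non-hydrogen atoms.

Now the partners, as drawn. The first molecule is an open chain, neutral overall but with two formal charges, `C=C(C)[CH-:5][NH+:2]=[CH2:3]`. N2 carries the plus charge and one hydrogen, with a double bond to C3 and a single bond to C5. C3 is a bare methylene end: two hydrogens and nothing else. C5 carries the minus charge, one hydrogen and an isopropenyl group, which is a carbon bearing a methyl group and a terminal methylene. The second molecule is methanol, `O[CH3:9]`. C9 holds the hydroxyl group and three hydrogens, and H9 is one of those three. C9 is the atom that both of methanol's changes share: H9 ends up on C5, and C9 ends up on C3. On the other partner, N2-C3 drops to a single bond. At the saddle point C5, N2, C3, C9 and H9 form a ring of five atoms. What is new in the product `C=C(C)[CH2:5][NH:2][CH2:3][CH2:9]O`: the formal charges are gone, N2 is a neutral amine nitrogen that keeps its hydrogen, a two-carbon chain C3 and C9 on N2 ends in the hydroxyl group, and C5 bears two hydrogens, the former H9 among them.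

B3LYP-D3(BJ)/def2-SVP for energies, geometries and harmonic frequencies alike, ideal gases at 298.15 K and 1 atm each; in this class two molecules meet at the saddle point, and barriers count from the separated molecules. Three terms lead from the electronic barrier to the free energy of activation: zero-point energy, thermal enthalpy, and minus the temperature times the entropy, each as a change. A correction of +10.2 kcal/mol leads from this step's barrier of 40.3 kcal/mol in electronic energy to 50.5 kcal/mol in free energy. Taken alone the entropy term amounts to +12.0 kcal/mol; joining two freely moving molecules into one unit at the saddle point trades translation and rotation for vibration. 47 steps counted for the class: a median correction of +9.7 kcal/mol, four in five between +8.0 kcal/mol and +11.7 kcal/mol; this step's correction lies inside that range. On a further step of the class add 9.7 kcal/mol to the electronic barrier and keep a margin of 2.0 kcal/mol: that held in at least four of five counted steps. For this step the sum is 50.0 kcal/mol, the computed barrier 50.5 kcal/mol: a gap of 0.5 kcal/mol, inside the margin.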